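Seeing the structures, the forecaster thought of a diene and an alkene held in one molecule. The step runs `F/[CH:7]=[CH:5]/CCC/[CH:6]=[C:2](\Cl)[CH:8]=[CH2:3]>>F[C@@H:7]1[CH2:3][CH:8]=[C:2](Cl)[C@@H:6]2CCC[C@H:5]21`. The step drawn here, read from left to right, is an intramolecular Diels-Alder reaction.

The diene is the chain C3, C8, C2, C6, with chlorine on C2. The alkene is made of C7 and C5, with fluorine on C7. Three methylene groups link C6 to C5. Two bonds form, C3-C7 and C6-C5. C8-C2 rises to a double bond, and C3-C8, C2-C6 and C7-C5 each drop to a single bond. The product holds a five-membered ring fused to a six-membered ring.

The forecaster judged that neither partner was strongly activated. It judged the chlorine on C2 to have a mild influence. The forecaster reasoned that the fluorine on C7 left the alkene close to a plain dienophile. The forecaster expected a barrier typical of an unactivated thermal closure. The tether should lower it somewhat and the trans fusion should raise it a little.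

The forecaster expected the two forming bonds to be unequal. C6-C5 should be the shorter and more advanced bond, since the chain would already hold its two carbons close. C3-C7 should trail, because the fluorine-bearing carbon was thought to resist pyramidalization (mistakenly, since fluorine in fact favours it) and to lie more remote. The forecaster concluded that the transition state would sit about midway along the path, with both bonds clearly developing, and so would be central.

Now the calculation, where unless something else is named, an energy here is an electronic energy at ωB97M-V/def2-TZVP on geometries from B3LYP-D3(BJ)/def2-SVP in the gas phase and a barrier is counted from the reactant at its lowest located minimum. How high is the climb? Level after level on the same structures (the saddle point and the minima on both sides, from B3LYP-D3(BJ)/def2-SVP), the barrier in electronic energy above the reactant at its lowest located minimum in the gas phase reads 28.3 kcal/mol at B3LYP-D3(BJ)/def2-SVP, 31.7 kcal/mol at M06-2X/def2-TZVP, 26.0 kcal/mol at PBE0-D3(BJ)/def2-SVP, 33.2 kcal/mol at ωB97X-D/def2-TZVP and 31.7 kcal/mol at ωB97M-V/def2-TZVP. The blind forecast of 27.0 kcal/mol for the barrier in electronic energy above the reactant at its lowest located minimum at ωB97M-V/def2-TZVP//B3LYP-D3(BJ)/def2-SVP in the gas phase was 4.7 kcal/mol too low. Beyond the saddle point the path ends at the closed rings, with a reaction energy that comes to -38.2 kcal/mol in electronic energy between the reactant and the product, each at its lowest located minimum at ωB97M-V/def2-TZVP//B3LYP-D3(BJ)/def2-SVP in the gas phase.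

The saddle point itself carries a single imaginary frequency of 524i cm-1, and its ring fusion is trans. What of the bond that joins the diene terminus to the fluorinated carbon? The optimised structure has C3-C7 measuring 2.25 Å at the transition state. The forecast of 2.38 Å for C3-C7 was 0.13 Å too long, which counts as a hit. The bond on the tether side comes next, with C6-C5 measuring 2.22 Å. The forecast of 2.18 Å for C6-C5 was 0.04 Å too short, which counts as a hit. The closed rings have C3-C7 measuring 1.53 Å at the product end of the path and C6-C5 measuring 1.53 Å.

For the electronic picture, the charges are IAO charges and the bond orders are of Wiberg's kind, in the IAO basis, at B3LYP-D3(BJ)/def2-SVP. The bond order of C3-C7 at the transition state, 0.35, and that of C6-C5, 0.34, are about the same. Within the old framework, the saddle point has a C8-C2 bond order of 1.34 at the transition state, a C3-C8 bond order of 1.53 and a C2-C6 bond order of 1.46. The former alkene stands with a C7-C5 bond order of 1.49. At the fluorinated carbon the calculation places C7 with a charge of 0.13 e at the reactant end of the path beside C7 with a charge of 0.14 e at the transition state.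

The motion across the saddle point can be read from the imaginary mode: of the stretching of the two forming bonds in the imaginary mode, C3-C7 makes up 61%. Along the path the bonds change in one stage, and along the path C3-C7 and C6-C5 change together. How far have the new bonds come? C3-C7 has made 35% of its change in bond order at the transition state, and C6-C5 has made 35% of its change in bond order. C3-C7 and C6-C5 are about equally far along at the transition state. The blind forecast that the transition state would be central does not hold: the transition state is early.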